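The one bond to be broken in `CC(C)[C@:7]1(C)[C:1](C)=[CH:4][C:9]1=O>>CC(C)/[C:7](C)=[C:1](\C)[CH:4]=[C:9]=O` is C9-C7, and no bond forms between atoms that are unconnected in the reactant. The step drawn here, read from left to right, is an electrocyclic ring opening of a cyclobutenone to a vinylketene. The reactant `C[C:1]1=[CH:4][C:9](=O)[C@:7]1(C)C(C)C` is a four-membered cyclic ketone with one carbon-carbon double bond in the ring. The carbonyl carbon C9 is bonded to C4, which bears one hydrogen and is doubly bonded to C1; C1 carries a methyl group and is bonded to C7, which closes the ring on C9. C7 also carries a methyl group and an isopropyl group, and it is a stereocentre as drawn. With C9-C7 gone, C9-C4 rises to a double bond, C1-C7 rises to a double bond, and C4-C1 drops to a single bond. The product `C/[C:1]([CH:4]=[C:9]=O)=[C:7](/C)C(C)C` is an open chain, and C9, bonded to oxygen and C4 by double bonds, is the central carbon of its ketene unit. C7 is an alkene carbon there and no stereocentre, and the new double bond is drawn with its isopropyl group cis to the methyl group on C1. One set of geometries, optimised at B3LYP-D3(BJ)/def2-SVP, serves both levels; the energies are electronic, in the gas phase; reaction energies are differences between the reactant and the product, each at its lowest located minimum. At M06-2X/def2-TZVP this step's reaction energy is 1.3 kcal/mol; at ωB97M-V/def2-TZVP it is 4.1 kcal/mol: the reaction energy shifts by +2.8 kcal/mol. Within the class, over 919 counted steps, the median shift is +2.5 kcal/mol, with eight of ten between +2.0 kcal/mol and +3.1 kcal/mol; among those counted, this step lies inside that span. On a further step of the class, its reaction energy at M06-2X/def2-TZVP plus 2.5 kcal/mol stands for the one at ωB97M-V/def2-TZVP; 0.6 kcal/mol is the margin, as far as that span reaches from the median; the margin tells how well the one level can stand in for the other in this class, not how accurate either is. Applied to this step, the rule turns 1.3 kcal/mol into 3.8 kcal/mol (plus 2.5 kcal/mol); at ωB97M-V/def2-TZVP the calculation gives 4.1 kcal/mol; the difference, 0.3 kcal/mol, is inside the margin.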